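Which bonds have to be made and broken, and between which labelled atoms, in `CO/[C:3](=[N:1]\C)[N-:8][N+:4]#[C:9]c1cccc(C#N)c1>>CO[c:3]1[n:1](C)[c:9](-c2cccc(C#N)c2)[n:4][n:8]1`? The step drawn here, read from left to right, is a ring closure of an N-imidoyl nitrile imine to a 4H-1,2,4-triazole.

One bond is made: C9-N1 forms, and it is the new link between the two ends of the reactant. No bond breaks outright.

What does the reactant hold at those atoms? It is an open chain N1, C3, N8, N4, C9. N1 bears a methyl group and stands double-bonded to C3. C3 bears a methoxy group and a single bond to N8, which carries the formal negative charge. N4 carries the formal positive charge and stands triple-bonded to C9. C9 bears a phenyl ring with a cyano group in the meta position.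

Which bonds change their order as drawn? In a Kekulé drawing of the product, C3-N1 drops to a single bond, N8-C3 rises to a double bond, and C9-N4 drops from a triple to a double bond.

What is new in the product? A five-membered ring of C3, N1, C9, N4 and N8, with no formal charge left on N4 or N8. N1 now bears three carbons: C3, C9 and its methyl group. C9, with its phenyl ring, now stands between N1 and N4.

Harmonic frequencies, geometries and energies all come from B3LYP-D3(BJ)/def2-SVP, gas phase; both barriers are heights above the reactant at its lowest located minimum; throughout this class one molecule passes through the saddle point. To the electronic barrier is added the change in zero-point energy, the energy that a molecule's vibrations keep even at absolute zero. This step's barrier is 5.5 kcal/mol in electronic energy and 5.1 kcal/mol with zero-point energy: a correction of -0.4 kcal/mol. The corrections of 65 counted steps of the class have a median of -0.5 kcal/mol; four fifths lie from -0.6 kcal/mol to -0.4 kcal/mol; the step told here lies at the upper end of that range. A margin of 0.1 kcal/mol around the electronic barrier less 0.5 kcal/mol took in at least four in five of these steps: keep it for a further step. Here: 5.0 kcal/mol with the median correction, 5.1 kcal/mol by the calculation: 0.1 kcal/mol apart, inside the margin.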